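Here is the step as drawn: `CC(=O)[N-:9][N+:1](C)=[CH2:2].c1cc([C:8]#[CH:7])co1>>CC(=O)[N:9]1[N:1](C)[CH2:2][C:8](c2ccoc2)=[CH:7]1`. Ahead of any energy, I look at what hangs on the reacting atoms. In the molecule with the two nitrogens, N9 carries the negative charge and an acetyl group. Its neighbour N1 carries the positive charge and a methyl group, and it is double-bonded to C2, a methylene end. In the other molecule, C8 and C7 are the two ends of a triple bond: C8 bears a furan ring and C7 bears a hydrogen. In the product, C2-C8 is a new bond and N9-C7 is a new bond. That closes a five-membered ring made of N9, N1, C2, C8 and C7. C2-N1 drops to a single bond, and C8-C7 ends up as a double bond, with the furan ring still on C8. As drawn, from left to right, this step is a 1,3-dipolar cycloaddition of an azomethine imine to an alkyne.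

For anyone planning to make this ring, the open questions are plain. How high is the barrier to joining these two molecules? How far does that number differ from one level of theory to the next? The saddle point and the minima on both sides were optimised once, at B3LYP-D3(BJ)/def2-SVP, and every other level is a single point on those structures. The level is B3LYP-D3(BJ)/def2-SVP in the gas phase, the energies are given in electronic energy and a barrier is counted from the separated molecules, unless something else is named.

The shifts come ahead of the barriers. The opening case is a change of basis set alone. With B3LYP-D3(BJ)/def2-SVP as the reference, B3LYP-D3(BJ)/6-31G(d)//B3LYP-D3(BJ)/def2-SVP moves the barrier, counted from the separated molecules, by no more than 0.8 kcal/mol, in electronic energy in the gas phase: the two values count as about the same. Then comes a change of both functional and basis set. With B3LYP-D3(BJ)/def2-SVP as the reference, PBE0-D3(BJ)/def2-TZVP//B3LYP-D3(BJ)/def2-SVP gives a barrier, counted from the separated molecules, that is 1.4 kcal/mol higher, in electronic energy in the gas phase.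

Now the barriers themselves, starting from the level of the geometry. The calculation gives a 7.9 kcal/mol barrier at B3LYP-D3(BJ)/def2-SVP in the gas phase, in electronic energy, above the separated molecules. The change of basis set brings a 7.1 kcal/mol barrier at B3LYP-D3(BJ)/6-31G(d)//B3LYP-D3(BJ)/def2-SVP in the gas phase, in electronic energy, above the separated molecules. The change of functional and basis set brings a 9.3 kcal/mol barrier at PBE0-D3(BJ)/def2-TZVP//B3LYP-D3(BJ)/def2-SVP in the gas phase, in electronic energy, above the separated molecules.

And what separates the two starting molecules from the ring product in energy? The computed values open with a -66.1 kcal/mol reaction energy at B3LYP-D3(BJ)/def2-SVP in the gas phase, in electronic energy, between the separate, relaxed molecules of the two sides. Next stands a -66.0 kcal/mol reaction energy at B3LYP-D3(BJ)/6-31G(d)//B3LYP-D3(BJ)/def2-SVP in the gas phase, in electronic energy, between the separate, relaxed molecules of the two sides. The last value is a -68.8 kcal/mol reaction energy at PBE0-D3(BJ)/def2-TZVP//B3LYP-D3(BJ)/def2-SVP in the gas phase, in electronic energy, between the separate, relaxed molecules of the two sides. Outside that comparison, ωB97M-V/def2-TZVP, which benchmarks usually find more accurate, gives this step a barrier of 11.6 kcal/mol and a reaction energy of -64.3 kcal/mol on the same geometries.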